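Seeing `C[C:4]#[C:3]O.C#[C:6][C:8](=O)O>>C#[C:6]/[C:3](O)=[C:4](/C)[C:8](=O)O`, the forecaster thought of a four-center insertion. We write that idea on the board and read the drawing with it. Partner A is `C#[C:6][C:8](=O)O`, which bears C6 and C8, and partner B is `C[C:4]#[C:3]O`, which bears C3 and C4. In partner A, C6 is an alkyne carbon joined by a single bond to C8, the carboxyl carbon. In partner B, C3 carries the hydroxy group, C4 carries the methyl group, and the two share a triple bond. Reading across the arrow, two bonds form, C3-C6 and C4-C8, the bond C8-C6 breaks, and C3-C4 drops to a double bond.

The forecaster reasoned that this meeting of a sigma bond and a pi bond would be thermally unfavorable. The forecaster reasoned that the hydroxy group on C3 would make C4 the nucleophilic end of partner B. C8 should be the electrophilic site of partner A, so the forecaster expected the C4-C8 contact to lead. As C4 pushed electron density onto C8, the C8-C6 bond should loosen. The alkynyl fragment on C6 would then shift toward C3. The forecaster pictured C8-C6 as stretched but unbroken and C3-C6 as still long. The forecaster argued that a strong sigma bond would have to break in a poorly aligned geometry, and that this cost would set the barrier. The forecaster guessed a figure for that barrier and a length for each of C3-C6 and C8-C6. The forecaster judged that the transition state would be central, with the new bonds still incomplete.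

Now we go to the optimised structure, one bond at a time. The new bond on C6 has C3-C6 at 2.13 Å at the transition state, on its way to C3-C6 at 1.43 Å at the product end of the path. The blind forecast of 2.15 Å for C3-C6 at the transition state came out 0.02 Å too long, which counts as a hit. The bond that breaks opens the path as C8-C6 at 1.46 Å at the reactant end of the path and then appears as C8-C6 at 1.63 Å at the transition state. The forecast of 1.95 Å for C8-C6 came out 0.32 Å too long. That leaves the other new bond, with C4-C8 at 1.59 Å and C4-C8 at 1.48 Å at the product end of the path. C4-C8 at the transition state, 1.59 Å, is shorter than C8-C6, 1.63 Å.

Next we want bond orders on the board. Bond orders are Wiberg bond orders in the IAO basis and charges are IAO charges, at B3LYP-D3(BJ)/def2-SVP. On that scale the two new bonds show C3-C6 with a bond order of 0.24 at the transition state and C4-C8 with a bond order of 0.77. Beside them we write C8-C6 with a bond order of 0.75 and C3-C4 with a bond order of 1.89. How far has each bond come? C4-C8 has made 74% of its change in bond order, while C3-C6 has made 22% of its change in bond order. For the breaking bond, C8-C6 has made 25% of its change in bond order. The three forming and breaking bonds have made 40% of their change in bond order on average. The blind forecast that the transition state would be central holds: the saddle point is central. And the path as a whole? The path has a single stage.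

Now we turn to energies, and energies are given in electronic energy at ωB97M-V/def2-TZVP//B3LYP-D3(BJ)/def2-SVP in the gas phase, unless something else is named, and a barrier is counted from the separated molecules. The frontier orbitals go up beside the structures. Partner A offers the HOMO of partner A at -8.0 eV at B3LYP-D3(BJ)/def2-SVP and the LUMO of partner A at -1.5 eV at B3LYP-D3(BJ)/def2-SVP. Partner B offers the HOMO of partner B at -6.3 eV at B3LYP-D3(BJ)/def2-SVP and the LUMO of partner B at 0.8 eV at B3LYP-D3(BJ)/def2-SVP. The gap from the HOMO of partner B to the LUMO of partner A at B3LYP-D3(BJ)/def2-SVP, 4.8 eV, is smaller than the gap from the HOMO of partner A to the LUMO of partner B at B3LYP-D3(BJ)/def2-SVP, 8.8 eV.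

Which way does charge move at the saddle point? Partner B has given up 0.43 e of charge at the transition state, and partner A has taken up 0.43 e of charge at the transition state. Atom by atom, the path starts with a charge of 0.12 e on C3 at the reactant end of the path and reaches a charge of 0.29 e on C3 at the transition state. The same comparison gives a charge of -0.06 e on C6 at the reactant end of the path and a charge of -0.12 e on C6 at the transition state.

What does it cost to bring each molecule into its saddle-point shape? Partner A asks for 47.6 kcal/mol of electronic energy to distort partner A into its transition-state shape at B3LYP-D3(BJ)/def2-SVP in the gas phase. Partner B asks for 25.0 kcal/mol of electronic energy to distort partner B into its transition-state shape at B3LYP-D3(BJ)/def2-SVP in the gas phase. Against this stands an electronic interaction energy of -17.8 kcal/mol between the two distorted partners at the transition state at B3LYP-D3(BJ)/def2-SVP in the gas phase.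

Two barrier values remain for the board. One is a barrier in electronic energy above the separated molecules at B3LYP-D3(BJ)/def2-SVP in the gas phase that comes to 54.9 kcal/mol. The other is a barrier in electronic energy above the separated molecules at ωB97M-V/def2-TZVP//B3LYP-D3(BJ)/def2-SVP in the gas phase that comes to 56.9 kcal/mol. The blind forecast of 48.0 kcal/mol for the barrier in electronic energy above the separated molecules at ωB97M-V/def2-TZVP//B3LYP-D3(BJ)/def2-SVP in the gas phase came out 8.9 kcal/mol too low.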